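`[Rh+2:1]<-1<-2<-3<-4(<-[n:5]5c6CCSCc6cnc5-c5cccc[cH:4]5)(<-[c]5([c]4(C)[c]3([c-]2([c]15C)C)C)C)[O:3]C(C)=[O:2]`

The ring of methylated carbons stays on Rh1 on both sides of the step, N5 stays on the metal, and the sulfur-bearing saturated ring rides along at a distance. The step, start to end: `[Rh+2:1]<-1<-2<-3<-4(<-[n:5]5c6CCSCc6cnc5-c5cccc[cH:4]5)(<-[c]5([c]4(C)[c]3([c-]2([c]15C)C)C)C)[O:3]C(C)=[O:2]>>[Rh+2:1]<-1<-2<-3<-4<-5([c:4]6ccccc6-c6[n:5]5c5c(CSCC5)cn6)(<-[O:3]=C(C)[OH:2])<-[c]5([c]4([c]3([c]2(C)[c-]15C)C)C)C`. What happens here is a carbon-hydrogen cleavage at rhodium in which a bound carboxylate takes the hydrogen. By the drawing, Rh1-C4 and H4-O2 form, and C4-H4 breaks. Both energies and geometries were obtained with a neural network potential named OrbMol v2. In the starting complex Rh1 carries pentamethylcyclopentadienyl and acetate. The drawing leaves it out, but at the start C4 is in contact with Rh1. The system is a cation with one charge, taken without a counterion. The start is the form with one arm of the carboxylate free, and the cost of getting there from the chelate is not counted.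

The forecaster had the structures, the kind of step and a remark on the starting form, and no number, and took the metal for a cationic, electron-poor rhodium centre. It reasoned that the contact between C4 and Rh1 and the tether through N5 had already placed the aryl ring, leaving little of the barrier to come from reorganisation and asking only a modest twist of that ring at the saddle point. The positive charge, it judged, made Rh1 electrophilic and acidified H4, while the free carbonyl oxygen O2 of the acetate sat near H4 and could pull the proton away within the molecule. That pointed to a low barrier, with some cost for losing the contact at C4 and for straining the new metallacycle, and it gave the remote sulfur ring little say beyond making N5 slightly richer in electrons. On the product side it weighed a carbon-hydrogen bond and a rhodium-acetate bond against rhodium-aryl and oxygen-hydrogen bonds, with neutral acetic acid held through O3, and called the step mildly downhill. At the saddle point it pictured the bond from Rh1 to C4 as nearly formed and the bond from C4 to H4 as well stretched, with the proton roughly midway between C4 and O2.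

In the calculation, Rh1-C4 goes from 2.56 Å through 2.21 Å at the saddle point to 2.04 Å. The guess for Rh1-C4 in the transition structure, 2.22 Å, was 0.01 Å too long. C4-H4 is 1.10 Å before the step and 1.34 Å at the transition state. The guess for C4-H4 at the transition state, 1.36 Å, proved 0.02 Å too long. H4-O2 goes from 1.32 Å in the transition state to 0.98 Å after the step. The angle C4-H4-O2 measures 165° in the transition state. Before the step Rh1-O3 is 2.05 Å, at the transition state 2.11 Å, after the step 2.18 Å. The new ring runs through Rh1, C4 and N5. At the saddle point the angle N5-Rh1-C4 is 77°, after the step 79°. The angle O3-Rh1-C4 measures 102° in the transition structure. OrbMol v2 imitates ωB97M-V/def2-TZVPD, and a small network trained at that level on like steps corrected the electronic energies. Now the energy side. The zero is the starting form, in gas-phase electronic energy. This step has an activation barrier of 7.7 kcal/mol. One starting conformer underlies the barrier. For the barrier the forecast was 9.0 kcal/mol, 1.3 kcal/mol too high. The end lies 8.0 kcal/mol below the start. The guess of -4.0 kcal/mol for end minus start ended up 4.0 kcal/mol too high. That leaves 15.7 kcal/mol for the reverse step. Electronic energies contain no zero-point energy, and a hydrogen moves in this step.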